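`CS(=O)(=O)[N:1]=[N+:4]=[N-:9].C[C:8]#[C:6]c1cccc(C#N)c1>>CS(=O)(=O)[n:1]1[n:4][n:9][c:8](C)[c:6]1-c1cccc(C#N)c1`

`CS(=O)(=O)[N:1]=[N+:4]=[N-:9].C[C:8]#[C:6]c1ccco1>>CS(=O)(=O)[n:1]1[n:4][n:9][c:8](C)[c:6]1-c1ccco1`

As drawn, from left to right, either reaction is a 1,3-dipolar cycloaddition of an azide to an alkyne.

The azide comes from the same bottle in the 3-cyanophenyl member and in the 2-furyl member: methanesulfonyl azide, a chain of three nitrogens with the sulfonyl group on N1, N4 in the middle and N9 at the free end. The other partner in each member is an internal alkyne. Its triple bond joins C6 and C8, and C8 carries a methyl group. Two bonds form in both reactions, N1-C6 and N9-C8. The drawing shows no bond breaking, and all three nitrogens stay in the molecule.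

The one group that changes stands on C6. In the 3-cyanophenyl member, C6 carries a benzene ring with a cyano group meta to the ring carbon bonded to C6. In the 2-furyl member, C6 carries a furan ring, bonded through the carbon next to the ring oxygen. Either way, the changed group is bonded directly to an atom of the new N1-C6 bond, and the cyano group itself stands further off on its ring.

Each product has a five-membered triazole ring. That ring runs N1, N4, N9, C8, C6 and back to N1. The sulfonyl group remains on N1, the methyl group on C8, and the 3-cyanophenyl or 2-furyl group on C6.

The two barriers have the same kind of zero: the separated molecules; at 1.0 kcal/mol or less a gap counts as too close to call; all barriers here are electronic energies in the gas phase; no structure is optimised anew for either level: the geometries are those of B3LYP-D3(BJ)/def2-SVP.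

For the 3-cyanophenyl member the barrier at B3LYP-D3(BJ)/def2-SVP is 14.5 kcal/mol, for the 2-furyl member it is 13.1 kcal/mol; the 2-furyl member's is the lower by 1.4 kcal/mol.

At ωB97M-V/def2-TZVP, the 3-cyanophenyl member has a barrier of 21.2 kcal/mol and the 2-furyl member one of 20.4 kcal/mol, a gap of 0.8 kcal/mol: too close to call.

From B3LYP-D3(BJ)/def2-SVP to ωB97M-V/def2-TZVP the 3-cyanophenyl member's barrier moves by +6.7 kcal/mol and the 2-furyl member's by +7.3 kcal/mol; the gap between the two, counted as the 2-furyl member's barrier less the 3-cyanophenyl member's, changes from -1.4 kcal/mol to -0.8 kcal/mol, by 0.6 kcal/mol.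

For the 420 pairs counted in this class, which 327 reactions make up, 6.0 kcal/mol is the median size of a barrier's move and 0.4 kcal/mol that of a gap's; eight of ten gaps move by 0.7 kcal/mol or less; 226 of the pairs have a gap that is called at B3LYP-D3(BJ)/def2-SVP: at ωB97M-V/def2-TZVP the order is kept in 192 of these, turned round in 1 and too close to call in 33; the count takes in this pair too.

As for a further pair of this class, the gap at B3LYP-D3(BJ)/def2-SVP carries over to ωB97M-V/def2-TZVP as it is, within 0.7 kcal/mol in eight cases of ten; a barrier by itself moves by 6.0 kcal/mol in the median, at least twice as far as a gap (0.4 kcal/mol); these numbers leave aside how near either level comes to the truth.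

The gap of this pair moves by 0.6 kcal/mol, which lies within the 0.7 kcal/mol that covers eight cases of ten; the order of the two is called at B3LYP-D3(BJ)/def2-SVP and too close to call at ωB97M-V/def2-TZVP.

How often such an estimate holds was counted on some computed cases of the class; for further cases it may hold less often.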